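Given one dipole and one imine, which imine atom ends up bonded to the dipole's carbon?

The dipole is `C[C:1]1=[N+:2]([O-:3])CCC1`. C1 carries a methyl group and is double-bonded to N2, N2 carries the positive charge and O3 the negative one, and C1 and N2 stand in a ring of five atoms. The imine is `C[N:6]=[CH2:7]`, with a methyl group on N6 and a methylene end at C7.

Two ways of joining these molecules can be drawn. The first way is drawn as `C[C:1]1=[N+:2]([O-:3])CCC1.C[N:6]=[CH2:7]>>C[C@:1]12CCC[N:2]1[O:3][N:6](C)[CH2:7]2`. Here C1-C7 and O3-N6 form, and C1-N2 and C7-N6 each drop to a single bond. This way has two paths, the exo carbon to dipole carbon path and the endo carbon to dipole carbon path. For the endo carbon to dipole carbon path and for the exo carbon to dipole carbon path alike: this way round is one of two ways in which these two partners could add; calculation alone does not settle which way such partners take in an experiment.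

The second way has two paths as well: the endo carbon to dipole oxygen path, drawn as `C[C:1]1=[N+:2]([O-:3])CCC1.C[N:6]=[CH2:7]>>C[C@:1]12CCC[N:2]1[O:3][CH2:7][N:6]2C`, and the exo carbon to dipole oxygen path, drawn as `C[C:1]1=[N+:2]([O-:3])CCC1.C[N:6]=[CH2:7]>>C[C@@:1]12CCC[N:2]1[O:3][CH2:7][N:6]2C`. These products are mirror images, but the hand drawn is arbitrary: each path gives both enantiomers. Here C1-N6 and O3-C7 form, and C1-N2 and N6-C7 each drop to a single bond. What do the two names mean? In an endo path the methyl group on N6 points to the side of N2, and in an exo path it points away from N2.

One convention comes here: bond orders are Wiberg bond orders in the IAO basis, at B3LYP-D3(BJ)/def2-SVP. With four paths open, what has to be known of each? How long are the forming bonds at the transition state, how far has their bond order changed there, and what barrier does the path have?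

Take the exo path of the first way. The optimised structure has C1-C7 at 1.89 Å and O3-N6 at 2.12 Å at the transition state of the exo carbon to dipole carbon path. On average the two forming bonds stand at 49% of their change in bond order. Its endo counterpart forms the same two bonds, and the calculation arrives at C1-C7 at 1.85 Å and O3-N6 at 2.18 Å at the transition state of the endo carbon to dipole carbon path. On average the two forming bonds stand at 51% of their change in bond order.

Now the second way, starting with its endo path. The computed structure has C1-N6 at 1.97 Å and O3-C7 at 1.98 Å at the transition state of the endo carbon to dipole oxygen path. On average the two forming bonds stand at 45% of their change in bond order. For the exo path of this way, the optimised geometry has C1-N6 at 2.11 Å and O3-C7 at 1.87 Å at the transition state of the exo carbon to dipole oxygen path. On average the two forming bonds stand at 47% of their change in bond order.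

The lengths are in hand, and the sceptic's next demand is the height of each barrier. Barriers are counted from the separated molecules; unless something else is named they are given in electronic energy, in the gas phase, at ωB97M-V/def2-TZVP//B3LYP-D3(BJ)/def2-SVP. In rising order of the barrier in electronic energy above the separated molecules at ωB97M-V/def2-TZVP//B3LYP-D3(BJ)/def2-SVP in the gas phase: the endo carbon to dipole oxygen path, 10.6 kcal/mol; the exo carbon to dipole oxygen path, 14.5 kcal/mol; the exo carbon to dipole carbon path, 23.7 kcal/mol; the endo carbon to dipole carbon path, 26.8 kcal/mol. Across the four paths the calculation comes to a range of 16.2 kcal/mol between the lowest and the highest value of the barrier in electronic energy above the separated molecules at ωB97M-V/def2-TZVP//B3LYP-D3(BJ)/def2-SVP in the gas phase in the series.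

What of the two paths that make the same bonds, C1-N6 and O3-C7? The barrier in electronic energy above the separated molecules at ωB97M-V/def2-TZVP//B3LYP-D3(BJ)/def2-SVP in the gas phase of the endo carbon to dipole oxygen path lies 3.9 kcal/mol below that of the exo carbon to dipole oxygen path. The endo carbon to dipole oxygen path is favoured over the exo carbon to dipole oxygen path, of the paths computed. And what of the gap across the two ways, taking the exo path of the first way? The barrier in electronic energy above the separated molecules at ωB97M-V/def2-TZVP//B3LYP-D3(BJ)/def2-SVP in the gas phase of the endo carbon to dipole oxygen path lies 13.1 kcal/mol below that of the exo carbon to dipole carbon path.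

What sets the transition states apart? How evenly are the two new bonds made at each one? In rising order of the synchronicity at the transition state: the endo carbon to dipole carbon path, 0.77, and the exo carbon to dipole carbon path, 0.81, about the same; the exo carbon to dipole oxygen path, 0.87; the endo carbon to dipole oxygen path, 0.96. Where does each transition state stand along its path? The transition state is central in all four paths. And in the first way, which of the two new bonds has come further? At the transition state of the exo carbon to dipole carbon path, C1-C7 is further along than O3-N6, and C1-C7 is further along than O3-N6 at the transition state of the endo carbon to dipole carbon path.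

One thing remains to be checked: the far side of each path. As drawn, both paths of the first way end in `CN1C[C@@]2(C)CCCN2O1`, the endo path of the second way ends in `CN1CON2CCC[C@]12C`, and its exo path ends in `CN1CON2CCC[C@@]12C`. In rising order of the reaction energy in electronic energy between the separate, relaxed molecules of the two sides at ωB97M-V/def2-TZVP//B3LYP-D3(BJ)/def2-SVP in the gas phase: the endo carbon to dipole oxygen path, -22.3 kcal/mol, and the exo carbon to dipole oxygen path, -22.3 kcal/mol, about the same; the exo carbon to dipole carbon path, -0.1 kcal/mol, and the endo carbon to dipole carbon path, 0.4 kcal/mol, about the same.

Does the reaction energy go along with the barrier here?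

Among the four paths, in every pair that differs in both, the lower barrier in electronic energy above the separated molecules at ωB97M-V/def2-TZVP//B3LYP-D3(BJ)/def2-SVP in the gas phase goes with the lower reaction energy between the separate, relaxed molecules of the two sides; in two further pairs the barrier differs though the reaction energy does not.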